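Which bonds have to be made and broken in `COC(OC)[N+:5](=[CH2:1])[CH-:6][CH:3]=[C:10](C)[CH3:8]>>COC(OC)[N:5]([CH3:1])/[CH:6]=[CH:3]\[C:10](C)=[CH2:8]`?

One bond has to be made, H8-C1, and one has to be broken, H8-C8. The step drawn here, read from left to right, is a [1,6] shift of hydrogen from a methyl group, cis to the dipole on the far carbon of the vinyl group, to the methylene end of a vinyl azomethine ylide, giving an N-methyl-1-aminodiene. Let us read the reactant outward from its nitrogen. N5 carries a formal positive charge, a dimethoxymethyl group, a double bond to the methylene carbon C1 and a single bond to C6. C6 carries the formal negative charge and one hydrogen, and it is joined by a single bond to C3. C3 is joined by a double bond to C10, which bears two methyl groups: one is unlabelled, and the other is C8, the carbon that holds H8. Along with the hydrogen shift, N5-C1 drops to a single bond, C3-C6 rises to a double bond, C10-C3 drops to a single bond and C8-C10 rises to a double bond. In the product C1 is a methyl carbon on a neutral N5, C8 is a methylene end on C10, and N5 and C10 stand cis across the new double bond between C3 and C6.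

Counted from the reactant at its lowest located minimum: electronic energies, gas phase, geometries from B3LYP-D3(BJ)/def2-SVP throughout. +2.1 kcal/mol: by so much this step's barrier moves from B3LYP-D3(BJ)/def2-SVP, 6.3 kcal/mol, to B3LYP-D3(BJ)/def2-TZVP, 8.4 kcal/mol. In its class 127 steps are computed alike, median move +2.2 kcal/mol; the middle eight tenths reach from +1.8 kcal/mol to +2.5 kcal/mol: this step lies inside that span. The B3LYP-D3(BJ)/def2-TZVP barrier of a next step computed alike is estimated from its B3LYP-D3(BJ)/def2-SVP barrier by adding the class's median, and 0.4 kcal/mol is the allowance: eight of ten or more of the steps counted came within the allowance. By themselves this step's two barriers differ by 2.1 kcal/mol; the sum comes to 8.5 kcal/mol with the median, 0.1 kcal/mol away: within the allowance. This step is one of the 127 steps counted.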